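What do the four paths share before they part? The same two molecules: the diene `F[C:1]([CH:9]=[CH2:5])=[CH2:3]` and the aldehyde `CC/[CH:2]=[CH:4]/C=O`. In the diene, C1 carries the fluorine and is double-bonded to C3, and C9 is double-bonded to C5. In the aldehyde, C2 carries the ethyl group and C4 the formyl group. Whatever the path, six carbons end up in one ring. C1-C3 drops to a single bond, C5-C9 drops to a single bond, C2-C4 drops to a single bond, and C9-C1 rises to a double bond. At each transition state the reacting atoms form a ring of six atoms, and the aldehyde's carbonyl group is s-cis to the reacting C2-C4 double bond on all four paths.

Where, then, do they part? The diene has two ends, C3 and C5, and the alkene of the aldehyde has two, C2 and C4. Two pairings are open. On the exo para path, C5-C4 forms and C3-C2 forms: `F[C:1]([CH:9]=[CH2:5])=[CH2:3].CC/[CH:2]=[CH:4]/C=O>>CC[C@@H:2]1[CH2:3][C:1](F)=[CH:9][CH2:5][C@H:4]1C=O`, ending in `CC[C@@H:2]1[CH2:3][C:1](F)=[CH:9][CH2:5][C@H:4]1C=O`. On the endo meta path, C5-C2 forms and C3-C4 forms: `F[C:1]([CH:9]=[CH2:5])=[CH2:3].CC/[CH:2]=[CH:4]/C=O>>CC[C@H:2]1[CH2:5][CH:9]=[C:1](F)[CH2:3][C@@H:4]1C=O`, ending in `CC[C@H]1CC=C(F)C[C@@H]1C=O`. The exo meta path makes the bonds of the endo meta path and ends in `CC[C@@H]1CC=C(F)C[C@H]1C=O`. The endo para path makes the bonds of the exo para path and ends in `CC[C@H]1CC(F)=CC[C@@H]1C=O`. The two meta products are drawn as mirror images, and so are the two para products, but the hand drawn is arbitrary: each path gives both enantiomers. Within each pairing, exo and endo are the names that keep the two paths apart.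

Three things have to be known before anything can be said of these paths. How far has each new bond come at the transition state? How high is each barrier? Can the calculation separate the paths at all?

The measure of progress needs a definition: by bond order is meant the Wiberg bond order in the IAO basis, at B3LYP-D3(BJ)/def2-SVP. Begin with the exo para path. C5-C4 has made 25% of its change in bond order at the transition state of the exo para path, and C3-C2 has made 48% of its change in bond order. Now a height is wanted. The level is ωB97M-V/def2-TZVP//B3LYP-D3(BJ)/def2-SVP in the gas phase and the energies are given in electronic energy, unless something else is named; a barrier is counted from the separated molecules. This path has a barrier of 19.3 kcal/mol in electronic energy above the separated molecules at ωB97M-V/def2-TZVP//B3LYP-D3(BJ)/def2-SVP in the gas phase on the exo para path.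

The same two questions go to the endo meta path. C5-C2 has made 47% of its change in bond order at the transition state of the endo meta path, and C3-C4 has made 25% of its change in bond order. The path shows a barrier of 20.4 kcal/mol in electronic energy above the separated molecules at ωB97M-V/def2-TZVP//B3LYP-D3(BJ)/def2-SVP in the gas phase on the endo meta path.

Next, the exo meta path. C5-C2 has made 47% of its change in bond order at the transition state of the exo meta path, and C3-C4 has made 27% of its change in bond order. This path comes to a barrier of 21.0 kcal/mol in electronic energy above the separated molecules at ωB97M-V/def2-TZVP//B3LYP-D3(BJ)/def2-SVP in the gas phase on the exo meta path.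

Then the endo para path. C5-C4 has made 23% of its change in bond order at the transition state of the endo para path, and C3-C2 has made 47% of its change in bond order. The calculation has for it a barrier of 20.2 kcal/mol in electronic energy above the separated molecules at ωB97M-V/def2-TZVP//B3LYP-D3(BJ)/def2-SVP in the gas phase on the endo para path.

Can the two para paths be told apart by their barriers? The barrier in electronic energy above the separated molecules at ωB97M-V/def2-TZVP//B3LYP-D3(BJ)/def2-SVP in the gas phase of the endo para path and that of the exo para path lie 0.9 kcal/mol apart, which counts as about the same, and the exo para path and the endo para path lie too close to name a winner. And the meta paths beside them? From the exo para path to the endo meta path the barrier in electronic energy above the separated molecules at ωB97M-V/def2-TZVP//B3LYP-D3(BJ)/def2-SVP in the gas phase goes up by 1.1 kcal/mol, from 19.3 kcal/mol to 20.4 kcal/mol. From the exo para path to the exo meta path the barrier in electronic energy above the separated molecules at ωB97M-V/def2-TZVP//B3LYP-D3(BJ)/def2-SVP in the gas phase goes up by 1.7 kcal/mol, from 19.3 kcal/mol to 21.0 kcal/mol. Across all four, the calculation comes to a range of 1.7 kcal/mol between the lowest and the highest value of the barrier in electronic energy above the separated molecules at ωB97M-V/def2-TZVP//B3LYP-D3(BJ)/def2-SVP in the gas phase in the series. Within the meta pairing, the barrier in electronic energy above the separated molecules at ωB97M-V/def2-TZVP//B3LYP-D3(BJ)/def2-SVP in the gas phase on the exo meta path, 21.0 kcal/mol, and that on the endo meta path, 20.4 kcal/mol, are about the same. Across the two endo paths, the barrier in electronic energy above the separated molecules at ωB97M-V/def2-TZVP//B3LYP-D3(BJ)/def2-SVP in the gas phase on the endo meta path, 20.4 kcal/mol, and that on the endo para path, 20.2 kcal/mol, are about the same.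

Do the bonds set the transition states apart? Which new bond has come further on each path? In the para pairing, at the transition state of the exo para path, C3-C2 is further along than C5-C4, and C3-C2 is further along than C5-C4 at the transition state of the endo para path. In the meta pairing, C5-C2 is further along than C3-C4 at the transition state of the exo meta path, and at the transition state of the endo meta path, C3-C4 is less advanced than C5-C2.

How even is the making of the two bonds? The para paths have a synchronicity of 0.68 at the transition state of the exo para path and a synchronicity of 0.66 at the transition state of the endo para path. The meta paths have a synchronicity of 0.73 at the transition state of the exo meta path and a synchronicity of 0.70 at the transition state of the endo meta path.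

Where along the reaction do these saddle points stand? In the calculation, the transition state is early in all four paths. What, finally, of the products? In rising order of the reaction energy in electronic energy between the separate, relaxed molecules of the two sides at ωB97M-V/def2-TZVP//B3LYP-D3(BJ)/def2-SVP in the gas phase: the endo para path, -43.0 kcal/mol, and the exo para path, -43.0 kcal/mol, and the endo meta path, -42.5 kcal/mol, and the exo meta path, -42.5 kcal/mol, about the same.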